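What becomes of the barrier of this step at a second level of theory, and what do I allow for on a next step of its kind?

Let us begin with what sits around the reacting atoms in the drawn reaction, `C[S:7](C)=O.COc1ccc([C:5](=[O:3])[O:6][OH:4])cc1>>C[S:7](C)(=O)=[O:4].COc1ccc([C:5]([OH:3])=[O:6])cc1`: the sulfur S7 carries two methyl groups and one oxygen, and the carbonyl carbon C5 carries a peroxy chain that ends in O4 and H4.

As drawn, from left to right, this step is an oxidation of a sulfoxide to a sulfone by a peracid.

The barrier is computed for the neutral sulfoxide and the neutral peracid in the gas phase, so it gives no rate, and this step alone does not show how a sulfoxide compares with its sulfide.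

Now take the two molecules in turn. The sulfoxide is `C[S:7](C)=O`, and its sulfur S7 is the atom that the peracid's oxygen reaches. The peracid is `COc1ccc([C:5](=[O:3])[O:6][OH:4])cc1`, a benzene ring with C5 on one carbon and a methoxy group on the carbon para to it. C5 has a double bond to O3 and a single bond to O6. O6 is joined to O4, the terminal oxygen, and O4 bears H4.

The drawing asks for two bonds to form and two to break. S7-O4 forms and O4-O6 breaks, and the peroxide link is gone. O4-H4 breaks, and H4-O3 forms. In `C[S:7](C)(=O)=[O:4]`, S7 bears two oxygens, and O4 is the new one. On the carbon of `COc1ccc([C:5](=[O:6])[OH:3])cc1`, O6-C5 rises to a double bond and C5-O3 drops to a single bond, and O3 now bears the former H4, which gives a carboxylic acid.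

The geometries come from B3LYP-D3(BJ)/def2-SVP; the barriers, electronic energies in the gas phase, count from the separated molecules.

From M06-2X/def2-TZVP to ωB97M-V/def2-TZVP this step's barrier goes from 20.6 kcal/mol to 17.3 kcal/mol: by -3.3 kcal/mol.

The class's own record, 44 steps computed alike: a median move of -3.4 kcal/mol, eight of ten from -3.8 kcal/mol to -3.1 kcal/mol: this step lies inside that span.

For a next step computed alike expect the barrier at ωB97M-V/def2-TZVP within 0.4 kcal/mol of its barrier at M06-2X/def2-TZVP plus the class's median: the sum lay that near in eight of ten or more of the steps counted.

Left as it stands, this step's 20.6 kcal/mol at M06-2X/def2-TZVP lies 3.3 kcal/mol from its barrier at ωB97M-V/def2-TZVP; once the median is added the distance is 0.1 kcal/mol (the sum: 17.2 kcal/mol): within the allowance.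

The 44 steps counted include this step.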